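In `CC(C)(C)[CH:2]=[N+:5]=[N-:6].N#C[C:7]#[C:3]C#N>>CC(C)(C)[C@H:2]1[N:5]=[N:6][C:3](C#N)=[C:7]1C#N`, which bonds have to be made and broken between C2, N5, N6, C3 and C7?

The step drawn here, read from left to right, is a 1,3-dipolar cycloaddition of a diazo compound to an alkyne. C2-C7 and N6-C3 are the two bonds to be made. None of the drawn bonds is cut outright. C2-N5 drops to a single bond, and C7-C3, the triple bond of the alkyne, drops to a double bond. N5-N6 is drawn as a double bond on both sides of the arrow.

Now look at what sits at these atoms. The diazo compound is `CC(C)(C)[CH:2]=[N+:5]=[N-:6]`, tert-butyl diazomethane. Its three reacting atoms form a chain, C2, N5, N6, with double bonds between them as drawn. C2 carries one hydrogen and the tert-butyl group. N5 carries the formal positive charge and stands in the middle of the chain. N6 carries the formal negative charge and stands at its end, with N5 as its single neighbour.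

The alkyne is `N#C[C:7]#[C:3]C#N`, dicyanoacetylene. C7 and C3 are its two alkyne carbons, and each of them carries one cyano group. The two halves of this molecule are the same as drawn, and the labels tell them apart: C7 is the carbon that takes C2, and C3 is the carbon that takes N6.

The product is `CC(C)(C)[C@H:2]1[N:5]=[N:6][C:3](C#N)=[C:7]1C#N`. The two new bonds close a five-membered ring of C2, N5, N6, C3 and C7. C2 now bears its hydrogen, its tert-butyl group, N5 and C7, all by single bonds, and it is drawn as a stereocentre. C3 and C7 each keep their cyano group, and both formal charges are gone.

Gas phase, electronic energies, barriers from the complex of the two partners; the geometries come from B3LYP-D3(BJ)/def2-SVP. Counted from the separated molecules this step's barrier at B3LYP-D3(BJ)/def2-SVP is 1.8 kcal/mol: the two first bind to a complex 7.2 kcal/mol below them, and it is from that complex that the climb to the saddle point starts; so the barriers here count from it. The depth of the complex is no sharp number here: in a double-zeta basis close partners borrow each other's basis functions, and that lowers both the complex and the transition state by a few kcal/mol against the separated molecules. -0.1 kcal/mol: by so much this step's barrier moves from B3LYP-D3(BJ)/def2-SVP, 9.0 kcal/mol, to ωB97M-V/def2-TZVP, 8.9 kcal/mol. For that change the class's median is +1.9 kcal/mol over 248 steps computed alike; eight of ten lie between +0.7 kcal/mol and +3.3 kcal/mol; this step lies under the lower end of that span. The barrier at B3LYP-D3(BJ)/def2-SVP with the class's median added came within 1.4 kcal/mol of the barrier at ωB97M-V/def2-TZVP in eight of ten or more of these steps: allow for as much on a next step of the class. On this step itself 9.0 kcal/mol with the median added gives 10.9 kcal/mol, 2.0 kcal/mol from the 8.9 kcal/mol at ωB97M-V/def2-TZVP: outside that allowance; with nothing added the two barriers lie 0.1 kcal/mol apart; this step is one of the 248 steps counted.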